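Every bond stays in place on both sides of this step, and the start and the end share one drawing: `c1c(cccc1)-n1[c:9]([c:2](-[c:10]2[c:3]3[cH:8]cccc3nc[cH:6]2)[c:5]([CH3:7])n1)[CH3:4]`, a pyrazole with two methyl groups and a phenyl group on nitrogen, joined to a quinoline. The moving part is C2-C10, the bond from the middle carbon of the pyrazole to the quinoline. What kind of motion is this? The motion is the passage of two linked aromatic rings through one plane. Which atoms flank that bond? Of the four atoms beside the axis, C3 belongs to a fused ring, C6 bears a hydrogen, C5 bears a methyl group and C9 bears a methyl group. Where do the numbers come from? Coordinates and energies come from the neural network potential OrbMol v2.

The forecaster read the clashes off the drawing and judged that they held the two rings almost perpendicular at the start, with conjugation across the bond too weak to compete and the unequal sides of the quinoline keeping the twist a little short of square. In the flat form, the forecaster took the methyl on C9 pressed against H8 as the worst contact, and the methyl on C5 meeting H6 as a milder but real one. The phenyl group on the nitrogen beside C9 seemed to buttress that methyl, leaving it little room to lean away. Two such double clashes had looked costly in a six-membered analogue, but the five-membered ring splayed its substituents outward, which moved both methyls away from the axis and relieved much of the strain. The forecaster also allowed the transition structure to bend the central bond, tilt the methyls and stay a little out of plane, and gave lost conjugation no weight, as flattening gained a little of it. Weighing all this, the forecaster committed to a barrier well short of the six-membered case.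

Now turn to the calculation. Which way does the path run? At the saddle point C5 faces C6 and C9 faces C3. How far do the rings turn? The angle between the two ring planes moves from about 55° through 13° in the transition structure to about 65°. And the forecast of that shape? The guess for the twist at the start, 85°, lay about 30° too wide. At the saddle point the dihedral angle C5-C2-C10-C3 comes to 163°. What happens to the moving bond? At the saddle point C2-C10 stands at 1.49 Å; it is 1.47 Å at the start and 1.47 Å at the end. The angle C2-C10-C3 moves from 122° through 129° in the transition state to 122°. What about the two edges? On the edge where C5 faces C6, the closest contact at the saddle point is H7···H6 at 1.96 Å. Where C9 passes C3, the nearest approach is H4···H8 at 1.94 Å.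

Next come the energies. Gas-phase electronic energy is meant, counted from the starting minimum. On that scale the step costs an 18.8 kcal/mol barrier. The barrier is that of a single initial conformer. How did the forecast of the energy fare? The guess for the barrier, 14.5 kcal/mol, came out 4.3 kcal/mol too low. What stands behind these numbers? The potential mimics ωB97M-V in def2-TZVPD. And the two ends of the step? The end lies at 0.3 kcal/mol against the start, which counts as level. What remains outside this account? A second flat form, C5 beside C3, was left out.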